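In the reaction `[CH:2]#[N+:5][NH-:3].CC/[CH:1]=[CH:4]/[N+](=O)[O-]>>CC[C@@H:1]1[CH:2]=[N:5][NH:3][C@H:4]1[N+](=O)[O-]` two bonds form, C2-C1 and N3-C4. One partner is a three-atom chain of carbon, nitrogen and nitrogen, drawn with a positive middle nitrogen and a negative terminal nitrogen that carries a hydrogen. The other is an alkene with an ethyl group at one end and a nitro group at the other. The product is a five-membered ring with both groups on neighbouring ring carbons. In the calculation, the reactant end of the path is one complex in which the two partners lie side by side.

In e, and in the order reactant end of the path, transition state, product end, the labelled atoms bear these IAO charges, at B3LYP-D3(BJ)/def2-SVP: C2 -0.27, -0.11, -0.05; N5 0.18, 0.12, -0.16; N3 -0.38, -0.33, -0.26; C1 -0.05, -0.11, -0.13; C4 -0.12, -0.13, 0.03. C2 is the carbon end of the three-atom chain, drawn with one hydrogen and a triple bond to the central nitrogen N5, and on the way to the transition state C2 has become more positive by 0.16 e: the largest such shift among the labelled atoms. The larger part of the shift in charge on the labelled atoms takes place after the transition state.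

Bond by bond, the Wiberg order (IAO basis, at B3LYP-D3(BJ)/def2-SVP) at the reactant end of the path, the transition state, the product end: C2-C1 0.00, 0.31, 0.99; N3-C4 0.00, 0.18, 1.05; C2-N5 2.19, 2.13, 1.86; C1-C4 1.83, 1.56, 0.98; N5-N3 1.61, 1.52, 1.09. The synchronicity at the transition state is 0.71: it is counted only over the bonds that form or break (C2-C1 and N3-C4), not over those that only change their order, and 1 would mean that all of them have gone through the same share of their change in bond order. C2-C1 joins the chain's carbon to the alkene carbon that carries the ethyl group, while N3-C4 joins the terminal nitrogen to the carbon that carries the nitro group. C2-C1 makes up 73% of the stretching of the two forming bonds in the transition state's imaginary mode (356i cm-1): the largest share. Two of the changing bonds end at C2, the new one to the alkene and the old one to N5. The Wiberg orders of an atom's own changing bonds, summed at the reactant end of the path, then at the transition state, then at the product end: C2 (C2-C1 and C2-N5): 2.19, 2.44, 2.85, with a value at the transition state that is neither its lowest nor its highest by as much as 0.10. For the ring closure of the chain onto the nitro alkene the calculation gives a 4.4 kcal/mol barrier in electronic energy above the separated molecules at ωB97M-V/def2-TZVP//B3LYP-D3(BJ)/def2-SVP in the gas phase.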